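`C[CH2:8][C:7](C)(C)[O:5]O`

In the reactant, C7 carries two methyl groups and the hydroperoxy group, bound through O5, and its neighbour C8 carries one methyl group, one other hydrogen and H8. The reaction as drawn is `C[CH2:8][C:7](C)(C)[O:5]O>>C[C@H:8]([O:5]O)[CH:7](C)C`. In the product, O5 sits on C8 and the former H8 sits on C7. Thus C8-O5 and C7-H8 form while C7-O5 and C8-H8 break, in the same step, and the reacting atoms form a ring of four atoms at the transition state.

The forecaster reasoned that C7-O5 would be the weakest of the four bonds. It thought that tertiary C7 could tolerate positive charge and that O5 could bridge both carbons through a lone pair. From the structures, C7-O5 should therefore lengthen first, with O5 sliding toward C8. The forecaster pictured a bridged and partly ionic arrangement that would build charge deficiency at C8. The forecaster expected the shift of H8 to trail behind, so the path should run in two stages through one transition state. The forecaster expected a mildly uphill step, and it judged that the transition state would be central. It reasoned that a four-centre exchange of this kind would cost more than any simple bond rotation or elimination.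

Energies are given in electronic energy at B3LYP-D3(BJ)/def2-SVP in the gas phase, unless something else is named, and a barrier is counted from the minimum at the reactant end of the path. Throughout, the bond orders are of Wiberg's kind, in the IAO basis and the charges are IAO charges. The atoms to look at are H8 and O5: at 2% of the stretch of the path in which the bonds change the electronic energy at B3LYP-D3(BJ)/def2-SVP in the gas phase is 34.5 kcal/mol above the minimum at the reactant end of the path, with C7-H8 at 2.15 Å (bond order 0.00), C8-O5 at 2.39 Å (0.01), C8-H8 at 1.10 Å (0.94), C7-O5 at 1.84 Å (0.73).

Where on this stretch does the transition state lie? The transition state comes at 65% of the stretch of the path in which the bonds change. On its position, the blind forecast that the transition state would be central holds: the four forming and breaking bonds have made 47% of their change in bond order at the transition state, on average: by that measure (under 40% early, over 60% late) it is central; where it lies on the way, in per cent of the stretch, is another measure. Which of the two bonds at O5 has moved further at that point? At the transition state, C8-O5 is less advanced than C7-O5. And the two bonds at C7? At the transition state, C7-H8 is less advanced than C7-O5.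

How high is the barrier? The calculation gives a barrier of 93.2 kcal/mol in electronic energy above the minimum at the reactant end of the path at ωB97M-V/def2-TZVP//B3LYP-D3(BJ)/def2-SVP in the gas phase. Beside it stands a barrier of 92.3 kcal/mol in electronic energy above the minimum at the reactant end of the path at B3LYP-D3(BJ)/def2-SVP in the gas phase. The blind forecast of 62.0 kcal/mol for the barrier in electronic energy above the minimum at the reactant end of the path at B3LYP-D3(BJ)/def2-SVP in the gas phase lies 30.3 kcal/mol under the calculated value.

Do the two bonds at H8 change one after the other? Along the path C8-H8 and C7-H8 change together. Around O5, along the path C8-O5 lags behind C7-O5. For the two bonds that break, the blind forecast that C7-O5 would change before C8-H8 along the path has the numbers leaning its way: early in the stretch they put C7-O5 ahead, though the lead is not wide enough on every measure for a firm call. The forecast that the path would run in two stages does not hold: the path runs in one stage.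

The bonds to look at next are C7-H8 and C8-O5: at 97% of the stretch of the path in which the bonds change the electronic energy at B3LYP-D3(BJ)/def2-SVP in the gas phase is 34.3 kcal/mol above the minimum at the reactant end of the path, with C7-H8 at 1.12 Å (bond order 0.89), C8-O5 at 1.84 Å (0.75), C8-H8 at 1.99 Å (0.02), C7-O5 at 2.53 Å (0.01). The point at 97% of that stretch is not the path's end: its energy stands 30.7 kcal/mol above the minimum at the product end of the path. The step has a reaction energy in electronic energy between the minima at the two ends of the path at B3LYP-D3(BJ)/def2-SVP in the gas phase that comes to 3.6 kcal/mol.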